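The pentafluorophenyl member: `C/[C:5](c1c(F)c(F)c(F)c(F)c1F)=[S+:9]\[O-:4].C[C:6]#[C:3]Br>>C[C@@:5]1(c2c(F)c(F)c(F)c(F)c2F)[S:9][O:4][C:6](C)=[C:3]1Br`. The isopropyl member: `CC(C)/[C:5](C)=[S+:9]/[O-:4].C[C:6]#[C:3]Br>>CC(C)[C@:5]1(C)[S:9][O:4][C:6](C)=[C:3]1Br`. One class holds both reactions shown: taken from left to right as drawn, either one is a 1,3-dipolar cycloaddition of a sulfine (a thiocarbonyl oxide) to an alkyne.

One group tells the two reactions apart: the pentafluorophenyl member bears a pentafluorophenyl group on C5, where the isopropyl member bears an isopropyl group. The left-hand side of each reaction holds two molecules. One is the sulfine, in which C5 is doubly bonded to S9, S9 carries a formal positive charge and is bonded to O4, and O4 carries a formal negative charge; C5 also holds a methyl group and the varied group. The other, identical in both reactions, is a bromoalkyne with the triple bond C3-C6, bromine on C3 and a methyl group on C6. The right-hand side of each reaction holds one molecule, a five-membered ring that runs C5, S9, O4, C6, C3 and back to C5. C5-C3 and O4-C6 are new bonds. C5-S9 drops to a single bond, and C3-C6, triple on the left-hand side, is a double bond on the right-hand side. The formal charges on S9 and O4 are gone, and C5 bears four different groups. The varied group stands on C5 on both sides, directly on an atom whose bonds change: through a ring carbon in the pentafluorophenyl member, with the five fluorine atoms further off, and through its branching carbon in the isopropyl member, with two methyl groups further off.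

The reaction energies compared are electronic ones, from the single level B3LYP-D3(BJ)/def2-SVP; in the solvent model no structure is relaxed again: reactants and products stand as optimised in the gas phase; both reaction energies are defined alike: the difference between the separate, relaxed molecules of the two sides, with the left-hand side subtracted; reaction energies are ranked with their signs, the more negative being the lower, and not ranked at 1.0 kcal/mol or less apart. The pentafluorophenyl member has a reaction energy of -62.4 kcal/mol in the gas phase, the isopropyl member one of -66.0 kcal/mol; the difference comes to 3.6 kcal/mol, and the lower value belongs to the isopropyl member. The reaction energies in a conductor-like polarizable continuum model of acetonitrile are -58.7 kcal/mol (the pentafluorophenyl member) and -60.8 kcal/mol (the isopropyl member): the isopropyl member is lower in reaction energy by 2.1 kcal/mol. The isopropyl member's reaction energy less the pentafluorophenyl member's equals the energy of an exchange on paper, in which the isopropyl member's reaction runs forwards and the pentafluorophenyl member's backwards. The pentafluorophenyl member's reaction energy shifts by +3.7 kcal/mol between the gas phase and the conductor-like model of acetonitrile; the isopropyl member's shifts by +5.2 kcal/mol; the difference between the two changes by 1.5 kcal/mol, from -3.6 kcal/mol to -2.1 kcal/mol. In this class, where 566 pairs of 461 reactions are counted, by size, reaction energies shift by 4.7 kcal/mol in the median and differences change by 0.5 kcal/mol; eight in ten differences change by no more than 1.0 kcal/mol; a lower member is named in the gas phase in 435 pairs; in the conductor-like model of acetonitrile that member stays lower in 411, gives way in 1, and the call is too close in 23; that count includes this pair. For one more pair from the class, no correction is applied: the difference in the gas phase is taken over in the conductor-like model of acetonitrile, and eight times out of ten that misses by 1.0 kcal/mol or less; in 411 of the 435 ranked pairs the lower member stays the same; for a single reaction energy the median shift is 4.7 kcal/mol, two times the difference's 0.5 kcal/mol or more; the counts compare one setting with the other and give no verdict on the continuum model. Carried over unchanged, this pair's difference would be off by 1.5 kcal/mol, outside the 1.0 kcal/mol allowed; the isopropyl member stays the lower member, in the gas phase and in the conductor-like model of acetonitrile.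

How often such an estimate holds was counted on some computed cases of the class; for further cases it may hold less often.

Oxidised sulfur needs a larger basis than def2-SVP. With the geometries unchanged, a better level, ωB97M-V/def2-TZVP, gives gas-phase reaction energies of -53.6 kcal/mol for the pentafluorophenyl member and -55.6 kcal/mol for the isopropyl member. In acetonitrile, by the same solvent shifts as above, they become -49.9 kcal/mol for the pentafluorophenyl member and -50.4 kcal/mol for the isopropyl member, so there the two reaction energies are too close to rank.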